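Here is the step as drawn, and your eye goes to the groups on the reacting atoms: `C[CH:2](C)/[N+:3](=C/O)[O-:9]>>C[CH:2](C)[O:9]/[N:3]=C\O`. A carbon-oxygen bond forms and a carbon-nitrogen bond breaks: this pattern the step shares with the other members of its class, steps that start from one molecule, all from a public data set, all recomputed at one level. Of a structure only the changing bonds, and which of them have an atom in common, decide on membership; 10 non-hydrogen atoms is the largest member's size. What sits at C2? Two methyl groups and one hydrogen: C2 is the middle carbon of an isopropyl group, and its fourth bond runs to N3. Now look at N3. It carries a formal positive charge and has three neighbours: C2, O9, and a carbon joined to it by a double bond. And that carbon? It bears a hydroxy group and one hydrogen. O9 is a terminal oxygen with a formal negative charge, and its one bond runs to N3. You can see at once that C2 and O9 are both attached to N3, one atom apart from each other in the drawing. Which bonds change, then? Between these labelled atoms, C2-N3 breaks and C2-O9 forms. What is new in the product? The isopropyl group is now bound through C2 to O9. O9 bears two neighbours, C2 and N3, and N3 bears O9 and the carbon of its double bond. Both N3 and O9 are neutral as drawn in the product. In this class one molecule passes through the saddle point; its barriers here are measured from the minimum at the reactant end of the path, at B3LYP-D3(BJ)/def2-SVP, on that level's own geometries and harmonic frequencies, the gas ideal at 1 atm, 298.15 K. Three terms lead from the electronic barrier to the free energy of activation: zero-point energy, thermal enthalpy, and minus the temperature times the entropy, each as a change. The electronic barrier of this step, 65.9 kcal/mol, becomes 62.7 kcal/mol in free energy: the correction amounts to -3.2 kcal/mol. -0.6 kcal/mol is the entropy term by itself: translation and nearly all rotation of the single molecule carry through to the saddle point unchanged. Among 137 steps of this class the correction runs from -3.4 kcal/mol to -0.6 kcal/mol in four cases of five, with -2.3 kcal/mol as its median; the step told here lies inside that range. With 2.3 kcal/mol taken off, the electronic barrier met the barrier in free energy within 1.7 kcal/mol in at least four of five counted steps; the same serves for a further step of the class. Applied here the rule yields 63.6 kcal/mol, the calculation 62.7 kcal/mol; that leaves 0.9 kcal/mol, which is inside the margin.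

How often such an estimate holds was counted on some computed cases of the class; for further cases it may hold less often.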